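What can be read off before any calculation? The diazo compound `COC(=O)[C:8](=[N+:7]=[N-:3])S(C)(=O)=O` bears two groups on its carbon C8, an ester group and a methylsulfonyl group. Next to C8 stands N7, and N3 is the terminal nitrogen. The alkyne `[CH:6]#[C:5]OC` has a methoxy group on C5 and a hydrogen on C6.

Which atoms have to meet? The two ends of the diazo unit, C8 and N3, must each find a carbon of the alkyne, and there are two ways to do that. On the substituted carbon at nitrogen path, C8-C6 forms and N3-C5 forms, and the product is `COC(=O)[C@@]1(S(C)(=O)=O)C=C(OC)N=N1`: `COC(=O)[C:8](S(C)(=O)=O)=[N+:7]=[N-:3].CO[C:5]#[CH:6]>>COC(=O)[C@:8]1(S(C)(=O)=O)[N:7]=[N:3][C:5](OC)=[CH:6]1`. On the substituted carbon at carbon path, C8-C5 forms and N3-C6 forms, and the product is `COC(=O)[C@]1(S(C)(=O)=O)N=NC=C1OC`: `COC(=O)[C:8](S(C)(=O)=O)=[N+:7]=[N-:3].CO[C:5]#[CH:6]>>COC(=O)[C@:8]1(S(C)(=O)=O)[N:7]=[N:3][CH:6]=[C:5]1OC`. Each name says where C5 with its methoxy group ends up. On both paths C8-N7 drops to a single bond and C5-C6 to a double bond in the same step. Both products hold a ring of five atoms.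

What would the structures alone lead one to look for? The forecaster reasoned, mistakenly, that the ester and methylsulfonyl groups would make C8 the electrophilic end of the diazo unit and leave N3 the nucleophilic end; in a diazo compound the nucleophilic end is the carbon. The forecaster thought that the methoxy oxygen would push electron density onto C6 and leave C5 able to carry positive character. From that mistaken picture of the diazo unit, the forecaster expected that joining C8 to C6 and N3 to C5 would suit both partners, and that the other pairing would fight their polarization. The forecaster thought that C8 with its two groups should prefer the bare terminal carbon to the substituted one. The forecaster expected that the substituted carbon at nitrogen path would have the lower barrier, and it guessed a definite figure for the gap.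

Before any energy is named, a word on what it means: unless something else is named, an energy here is an electronic energy at ωB97M-V/def2-TZVP on geometries from B3LYP-D3(BJ)/def2-SVP in the gas phase, and a barrier is counted from the separated molecules. As to the order of the two barriers, the blind forecast that the substituted carbon at nitrogen path would have the lower barrier does not hold: the barrier in electronic energy above the separated molecules at ωB97M-V/def2-TZVP//B3LYP-D3(BJ)/def2-SVP in the gas phase on the substituted carbon at nitrogen path, 22.2 kcal/mol, is higher than that on the substituted carbon at carbon path, 20.2 kcal/mol. The blind forecast of 5.0 kcal/mol for the gap by which the substituted carbon at nitrogen path would lie below the other, both barriers taken in electronic energy above the separated molecules at ωB97M-V/def2-TZVP//B3LYP-D3(BJ)/def2-SVP in the gas phase, came out 7.0 kcal/mol too large.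

A barrier is one number, so what do the structures behind it look like? Any talk of how far bonds have come needs a convention: the charges are IAO charges and the bond orders are of Wiberg's kind, in the IAO basis, at B3LYP-D3(BJ)/def2-SVP. The reacting atoms form a ring of five atoms in each transition state, with the ester carbonyl group s-trans to the C8-N7 bond. How long are the two new bonds at each saddle point? The calculation finds 2.21 Å for C8-C6 and 2.35 Å for N3-C5 at the transition state of the substituted carbon at nitrogen path. The other saddle point has 2.24 Å for C8-C5 and 2.23 Å for N3-C6 at the transition state of the substituted carbon at carbon path. How far along the path does that place them? The transition state is early in both paths.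

With lengths and barriers in hand, what can be stated about the two paths? The substituted carbon at carbon path is favoured over the substituted carbon at nitrogen path, of the paths computed: the barrier in electronic energy above the separated molecules at ωB97M-V/def2-TZVP//B3LYP-D3(BJ)/def2-SVP in the gas phase of the substituted carbon at nitrogen path lies 2.0 kcal/mol above that of the substituted carbon at carbon path.

Is this ordering tied to one method? The method that gave the geometries offers a second look: the barrier in electronic energy above the separated molecules at B3LYP-D3(BJ)/def2-SVP in the gas phase on the substituted carbon at nitrogen path, 15.5 kcal/mol, is higher than that on the substituted carbon at carbon path, 14.4 kcal/mol.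

And the products, once the reaction is over? In the calculation, the reaction energy in electronic energy between the separate, relaxed molecules of the two sides at ωB97M-V/def2-TZVP//B3LYP-D3(BJ)/def2-SVP in the gas phase on the substituted carbon at carbon path, -56.5 kcal/mol, is higher than that on the substituted carbon at nitrogen path, -59.1 kcal/mol.

That leaves the question of what differs at the transition states themselves. Charge is something that can be compared atom by atom. Start with the diazo carbon: the charge on C8 at the transition state of the substituted carbon at nitrogen path, -0.24 e, is more positive than that at the transition state of the substituted carbon at carbon path, -0.27 e. The alkyne carbons come next, and the optimised structures carry -0.33 e on C6 at the transition state of the substituted carbon at nitrogen path and 0.13 e on C5. Beside them stand 0.13 e on C5 at the transition state of the substituted carbon at carbon path and -0.33 e on C6. The terminal nitrogen remains: the charge on N3 at the transition state of the substituted carbon at carbon path, 0.00 e, is more positive than that at the transition state of the substituted carbon at nitrogen path, -0.06 e.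

Does the charge on N3 at the transition state go along with the barrier here?

In this pair the lower barrier in electronic energy above the separated molecules at ωB97M-V/def2-TZVP//B3LYP-D3(BJ)/def2-SVP in the gas phase goes with the less negative charge on N3 at the transition state.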